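What happens when these two molecules meet, and how high is the barrier of the step?

Let us start from the drawing: `C/[N+:5]([O-:4])=[CH:1]/c1ccc(Cl)cc1.C/[CH:9]=[CH:7]/C=O>>C[N:5]1[O:4][C@@H:9](C)[C@H:7](C=O)[C@H:1]1c1ccc(Cl)cc1`.

The step drawn here, read from left to right, is a 1,3-dipolar cycloaddition of a nitrone to an alkene.

Take the groups on the reacting atoms in turn. In the nitrone, C1 bears one hydrogen and a para-chlorophenyl ring, and it is joined by a double bond to N5. N5 carries a methyl group and a formal positive charge. O4 sits on N5 through a single bond and carries a formal negative charge. In the alkene, the double bond joins C7 and C9. C7 bears one hydrogen and a formyl group, and C9 bears one hydrogen and a methyl group. As drawn, the formyl and methyl groups lie trans across C7-C9.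

Now read across the arrow. Two bonds form: C1-C7 joins the carbon of the nitrone to the formyl-bearing carbon of the alkene, and O4-C9 joins the nitrone oxygen to the methyl-bearing carbon. C1-N5 drops to a single bond, and C7-C9 drops to a single bond. At the saddle point the reacting atoms form a ring of five atoms, with an endo shape, formyl being the reference group, and an s-cis carbonyl group on C7.

What is new in the product is the ring through N5, O4, C9, C7 and C1. C1, C7 and C9 each now bear a ring bond to a new partner, and N5 and O4 carry no formal charge.

The two barriers told here count from the separated molecules; in this class two molecules meet at the saddle point; all at B3LYP-D3(BJ)/def2-SVP in the gas phase, the geometries and harmonic frequencies too.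

The energy that vibrations keep at absolute zero, the zero-point energy, differs between starting point and saddle point: that difference is added to the electronic barrier.

A correction of +1.6 kcal/mol leads from this step's barrier of 4.5 kcal/mol in electronic energy to 6.1 kcal/mol with zero-point energy.

319 steps counted for the class: a median correction of +1.6 kcal/mol, four in five between +1.2 kcal/mol and +1.9 kcal/mol; this step's correction lies inside that range.

On a further step of the class add 1.6 kcal/mol to the electronic barrier and keep a margin of 0.4 kcal/mol: that held in at least four of five counted steps.

On this step the rule predicts 6.1 kcal/mol, the calculation finds 6.1 kcal/mol, 0.0 kcal/mol away, inside the margin.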